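Take the reaction as drawn, and keep your eye on the labels: `O=[N+]([O-])c1cc[c:6](-[c:1]2[n:3][o:5][c:7](=O)[o:9]2)s1>>O=[C:7]=[O:5].O=[N+]([O-])c1cc[c:6]([N:3]=[C:1]=[O:9])s1`. What sits on the reacting atoms? Start at C1. It carries the ring nitrogen N3, the ring oxygen O9 and, as its one outside substituent, a thiophene ring, attached through C6. That thiophene carbon C6 has the ring sulfur as a neighbour on one side and a ring carbon bearing hydrogen on the other. Go past the sulfur and you reach the carbon that bears the nitro group, with its formal charges on nitrogen and oxygen. The nitro group and the dioxazolone ring therefore stand on the two carbons that flank the sulfur.

Now the other ring, the one in `O=[c:7]1[o:5][n:3][c:1](-[c:6]2ccc([N+](=O)[O-])s2)[o:9]1`. It has five atoms: C1, N3, O5, C7 and O9. N3 carries no substituent of its own and is bonded to O5, which gives the ring its nitrogen-oxygen bond. And C7? It is a carbonyl carbon, holding an exocyclic oxygen by a double bond, with O5 on one side and O9 on the other.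

As drawn, from left to right, this step is a loss of carbon dioxide from a dioxazolone to an isocyanate (the Lossen type).

Read the labels across the arrow and ask which bonds have to change. One bond forms, C6-N3, and you can see what that does: the thiophene carbon C6 changes partner, from C1 to N3. Three bonds break: C6-C1, N3-O5 and C7-O9. What is left of the five-membered ring then? Two pieces. C7 goes off with O5 and its exocyclic oxygen, and O5-C7 rises to a double bond. That piece is carbon dioxide, `O=C=O`. C1 stays bonded to N3 and O9, and C1-O9 rises to a double bond. C1 is now the middle carbon of the isocyanate `[O:9]=[C:1]=[N:3][c:6]1ccc([N+](=O)[O-])s1`, in which N3 carries the thiophene ring through C6. All of these changes belong to the same step. And the thiophene ring with its nitro group? It stands on both sides of the arrow as the same ring with the same group.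

At B3LYP-D3(BJ)/def2-SVP in the gas phase: electronic energies, counted from the minimum at the reactant end of the path; a bond's progress is the share made of its change in Wiberg bond order between the path's two ends. 41.0 kcal/mol is the barrier, -47.4 kcal/mol the reaction energy. The saddle point has C6-N3 at 2.14 Å (bond order 0.16), C6-C1 at 1.51 Å (bond order 0.89), N3-O5 at 1.90 Å (bond order 0.37) and C7-O9 at 2.22 Å (bond order 0.15). On the mean the four forming and breaking bonds have come 45% of their way at the saddle point; the 65 steps of its class computed alike show a median of 45%, eight of ten between 44% and 46%: this step lies at that median. Cut in two at their median reaction energy, -46.0 kcal/mol, these steps stand so: the more downhill half has its saddle points at a median of 45%, the other half at 46%: within a point of each other: in this class the two halves do not part; this step is of the more downhill half. Beside two other classes computed alike, from the most downhill on, each with its median reaction energy and the median of how far the bonds have come at its saddle points: this step's class, 65 steps: -46.0 kcal/mol, 45%; a transfer of two hydrogens from an amine borane to an imine, 36 steps: -19.1 kcal/mol, 38%; an azide-tetrazole ring closure, 382 steps: +0.9 kcal/mol, 36%. Within one point of the median of this step's class: there lie eight of ten or more of its steps, and so much a next step of the class has to allow for. At the more reliable ωB97M-V/def2-TZVP the median reaction energy for the azide-tetrazole ring closure would be about -5 kcal/mol in place of +0.9 kcal/mol, so over half of the steps counted for it are downhill, not uphill.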